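The two partners are `C=C=NC` and `C/N=C\N`. In the first, drawn with labels as `C[N:8]=[C:6]=[CH2:9]`, the central carbon C6 carries two double bonds, one to the nitrogen N8, which bears a methyl group, and one to the methylene end C9. In the second, `C/[N:7]=C\N`, the nitrogen N7 bears a methyl group and is doubly bonded to a carbon that also carries an amino group. The product is `C/[N:8]=[C:6](/[N+:7](C)=C/N)[CH2-:9]`.

Which bonds must change? As drawn, N7-C6 forms, and it is the only new bond. In the drawn product N7 has a formal positive charge and C9 a formal negative one, and C9-C6 drops to a single bond.

What would one expect from these structures alone? The forecaster reasoned that the attack of N7 on C6 would push the charge out onto C9, with the positive charge shared over the unit around N7. It thought that building separated charges with nothing outside to steady them would be the costly part. The forecaster concluded that the transition state would therefore be late. It pictured the bond as forming in a single continuous motion, so the path should run in one stage. For the barrier, the forecaster weighed a good nitrogen nucleophile and a willing carbon against the price of charge separation.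

Two conventions come before the numbers. For the energies, what follows is electronic energy at B3LYP-D3(BJ)/def2-SVP in the gas phase wherever nothing else is named, with each barrier counted from the complex of the two partners. For the bonds, the bond orders are of Wiberg's kind, in the IAO basis.

Where do N7 and C6 stand at the reactant end of the path? The calculation gives a point there: at 1% of the stretch of the path in which the bonds change the electronic energy at B3LYP-D3(BJ)/def2-SVP in the gas phase is 5.5 kcal/mol above the complex of the two partners, with N7-C6 at 2.56 Å (bond order 0.05).

Where is the top? According to the calculation, the transition state lies at 62% of the stretch of the path in which the bonds change. On the position of the saddle point: the blind forecast that the transition state would be late does not hold: judged by how far the bond changes have come, the transition state is central.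

How high is that top? The calculation gives a barrier of 14.0 kcal/mol in electronic energy above the complex of the two partners at B3LYP-D3(BJ)/def2-SVP in the gas phase. On the same geometries, the second method gives a barrier of 17.3 kcal/mol in electronic energy above the complex of the two partners at ωB97M-V/def2-TZVP//B3LYP-D3(BJ)/def2-SVP in the gas phase. On the height: the blind forecast of 17.0 kcal/mol for the barrier in electronic energy above the complex of the two partners at B3LYP-D3(BJ)/def2-SVP in the gas phase came out 3.0 kcal/mol too high.

What does the new bond look like beyond the saddle point? The thing to watch is again the distance between N7 and C6 and its bond order: at 76% of the stretch of the path in which the bonds change the electronic energy at B3LYP-D3(BJ)/def2-SVP in the gas phase is 12.8 kcal/mol above the complex of the two partners, with N7-C6 at 1.75 Å (bond order 0.59).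

Does anything else happen on the way to the product end? On the shape of the path: the blind forecast that the path would run in one stage holds: the path runs in one stage.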